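`CCO[C:3]1=[CH:9][C:7](=O)[C@@H:5]1F`

Look at what sits on the ring before you look at anything else. The reactant is a four-membered ring with one carbon-carbon double bond and one carbonyl group. Its ring atoms, in order, are C3, C9, C7 and C5. C3 carries the ethoxy group through its oxygen. C9, next to it, carries one hydrogen and is doubly bonded to C3. C7 is the carbonyl carbon, and C5 carries a fluorine and one hydrogen. So the ring bond C7-C5 joins the carbonyl carbon to the carbon that bears the fluorine, and the ethoxy group stands on the neighbour of C5.

Here is the step as drawn: `CCO[C:3]1=[CH:9][C:7](=O)[C@@H:5]1F>>CCO/[C:3]([CH:9]=[C:7]=O)=[CH:5]/F`. The step drawn here, read from left to right, is an electrocyclic ring opening of a cyclobutenone to a vinylketene.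

Which bonds must change? C7-C5 breaks. C3-C5 rises to a double bond, C7-C9 rises to a double bond, and C9-C3 drops to a single bond. On the right of the arrow the ring is gone: C7 stands between its oxygen and C9 as the ketene carbon, C5 still carries its fluorine and hydrogen, and the ethoxy group stays on C3.

What should you expect from these structures alone? The forecaster reasoned that no intermediate was plausible. It thought the breaking of C7-C5 and the shift of the double bonds would be one continuous motion, so the path should run in a single stage through one transition state. The forecaster expected the opening to release energy, so the transition state should sit midway along the path. The forecaster reasoned from the opening of the unsubstituted cyclobutenone as a reference. It expected the fluorine on C5 to lower that barrier by donating a lone pair into the developing pi system. It expected the ethoxy group on C3 to lower it further by stabilising the ketene-like charge distribution at the transition state. The barrier should then come out below that reference.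

Now follow the reaction with the calculation beside you. What follows is electronic energy at B3LYP-D3(BJ)/def2-SVP in the gas phase wherever nothing else is named, with each barrier counted from the minimum at the reactant end of the path. Charges are IAO charges and bond orders are Wiberg bond orders in the IAO basis. The bond to look at is C7-C5. Where do the atoms stand on the way up? At 23% of the stretch of the path in which the bonds change the electronic energy at B3LYP-D3(BJ)/def2-SVP in the gas phase is 21.7 kcal/mol above the minimum at the reactant end of the path, with C7-C5 at 1.85 Å (bond order 0.70).

Keep going along the path. Where does the transition state lie? The transition state lies at 56% of the stretch of the path in which the bonds change. How high is that point? The step has a barrier in electronic energy above the minimum at the reactant end of the path at B3LYP-D3(BJ)/def2-SVP in the gas phase that comes to 31.4 kcal/mol. Beside it stands a barrier in electronic energy above the minimum at the reactant end of the path at ωB97M-V/def2-TZVP//B3LYP-D3(BJ)/def2-SVP in the gas phase that comes to 35.5 kcal/mol.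

On the height, the blind forecast of 24.0 kcal/mol for the barrier in electronic energy above the minimum at the reactant end of the path at B3LYP-D3(BJ)/def2-SVP in the gas phase lies 7.4 kcal/mol under the calculated value. As for the place of the saddle point on the path, the blind forecast that the transition state would be central does not hold: judged by how far the bond changes have come, the transition state is late. And the shape of the path as a whole? The forecast that the path would run in one stage holds: the path runs in one stage.

Now go on past the transition state and look at C7-C5 once more. At 95% of the stretch of the path in which the bonds change the electronic energy at B3LYP-D3(BJ)/def2-SVP in the gas phase is 21.6 kcal/mol above the minimum at the reactant end of the path, with C7-C5 at 2.52 Å (bond order 0.11). At 95% of that stretch the path is not yet at its end: the energy there lies 17.3 kcal/mol above the minimum at the product end of the path. The calculation gives a reaction energy in electronic energy between the minima at the two ends of the path at B3LYP-D3(BJ)/def2-SVP in the gas phase that comes to 4.3 kcal/mol. The forecast that the opening would release energy does not hold at this level: between these minima the step is uphill.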